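Read as drawn, the first reactant `[H]/[N:6]=[CH:5]/[C-:8]=[O+:9]\[H]` is a four-atom chain. N6 carries one hydrogen and is doubly bonded to C5, a carbon with one hydrogen of its own. C5 is singly bonded to C8, which bears a formal negative charge and has only two neighbours, C5 and O9. O9 is drawn with a double bond to C8, a hydrogen and a formal positive charge. The second reactant is ethane, `C[CH3:4]`, in which C4 is a methyl carbon holding H4 and joined to the other methyl group. The product `C[CH2:4]/[C:8]([OH:9])=[CH:5]\[NH2:6]` keeps the chain and adds both fragments of ethane to it.

Comparison of the two sides of `[H]/[N:6]=[CH:5]/[C-:8]=[O+:9]\[H].C[CH3:4]>>C[CH2:4]/[C:8]([OH:9])=[CH:5]\[NH2:6]` gives the list of events. C4-H4 breaks. C4-C8 forms, which places the ethyl group on the carbon next to the hydroxyl oxygen, and N6-H4 forms, which turns the imine nitrogen into an amino group. Within the chain, C8-O9 drops to a single bond, C8-C5 rises to a double bond, and N6-C5 drops to a single bond. At the saddle point five of the six named atoms, namely C4, H4, N6, C5 and C8, make up a ring, and the changing bond to O9 lies outside it.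

The saddle point and the minima on both sides were optimised at B3LYP-D3(BJ)/def2-SVP; every other level enters as a single point on those geometries. How high is the barrier for this step, and by how much does the number differ among the levels applied to it? As to conventions, what follows is electronic energy at B3LYP-D3(BJ)/def2-SVP in the gas phase wherever nothing else is named, with each barrier counted from the separated molecules.

The shifts come before the barriers themselves. For the dispersion term, at B3LYP-D3(BJ)/def2-SVP, in electronic energy, the D3(BJ) dispersion term lowers the barrier, counted from the separated molecules, by 4.3 kcal/mol. For the next level in the series, set against B3LYP-D3(BJ)/def2-SVP, M06-2X/def2-TZVP//B3LYP-D3(BJ)/def2-SVP raises the barrier, counted from the separated molecules, by 5.9 kcal/mol, both in electronic energy in the gas phase. For the remaining one, set against B3LYP-D3(BJ)/def2-SVP, ωB97M-V/def2-TZVP//B3LYP-D3(BJ)/def2-SVP raises the barrier, counted from the separated molecules, by 7.5 kcal/mol, both in electronic energy in the gas phase.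

What these shifts amount to in absolute terms is shown only for this one saddle point: on the geometries optimised at B3LYP-D3(BJ)/def2-SVP, the saddle point's and those of the minima on both sides, the barrier in electronic energy above the separated molecules in the gas phase comes to 28.5 kcal/mol at B3LYP-D3(BJ)/def2-SVP, 32.8 kcal/mol at B3LYP/def2-SVP, 34.4 kcal/mol at M06-2X/def2-TZVP and 36.1 kcal/mol at ωB97M-V/def2-TZVP.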